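`F[C@H:6]([CH2:3][CH:4]=[CH2:9])[CH:5]=[CH2:7]>>F/[CH:6]=[CH:5]/[CH2:7][CH2:9][CH:4]=[CH2:3]`

`O[C@@H:6]([CH2:3][CH:4]=[CH2:9])[CH:5]=[CH2:7]>>O/[CH:6]=[CH:5]/[CH2:7][CH2:9][CH:4]=[CH2:3]`

Each of the two reactions drawn here, read from left to right, is a Cope rearrangement.

The fluoro member and the hydroxy member share one open chain of six carbon atoms, running C9, C4, C3, C6, C5, C7, with a double bond at each end: C9-C4 and C5-C7. In both, the new carbon-carbon bond C9-C7 forms between the two terminal methylene carbons, and C3-C6, the single bond in the middle of the chain, breaks. In the same step, C9-C4 and C5-C7 each drop to a single bond, while C4-C3 and C6-C5 each rise to a double bond. The one group that is changed stands directly on C6, an atom that loses a bond: the fluoro member carries a fluorine atom there, the hydroxy member a hydroxy group. Each product is again an open chain of six carbon atoms, running C3, C4, C9, C7, C5, C6, with the changed group on a double-bond carbon, trans to C7: the fluoro member gives a vinyl fluoride, the hydroxy member an enol.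

Gaps of 1.0 kcal/mol or less are left uncalled; all barriers here come from one level, B3LYP-D3(BJ)/def2-SVP, in the gas phase; both members' barriers are counted from the reactant at its lowest located minimum; the geometries come from B3LYP-D3(BJ)/def2-SVP for both kinds of energy, the harmonic frequencies from the same level; a free energy here means 298.15 K and an ideal gas at 1 atm for every molecule. The fluoro member comes to a barrier of 34.1 kcal/mol in electronic energy, the hydroxy member to one of 30.8 kcal/mol: the two lie 3.3 kcal/mol apart, and the hydroxy member has the lower barrier. In free energy, the fluoro member has a barrier of 34.7 kcal/mol and the hydroxy member one of 31.2 kcal/mol; between the two lies a gap of 3.5 kcal/mol, the hydroxy member being the lower. From electronic energy to free energy the fluoro member's barrier moves by +0.6 kcal/mol and the hydroxy member's by +0.4 kcal/mol; with its sign, as the hydroxy member's barrier less the fluoro member's, the gap reads -3.3 kcal/mol and then -3.5 kcal/mol: a move of 0.2 kcal/mol. Among 249 counted pairs that 192 reactions of the class form, the sizes of the moves have these medians: 0.7 kcal/mol for a barrier, 0.4 kcal/mol for a gap; for eight of ten gaps the move is 0.7 kcal/mol or less; the order that is called in electronic energy, in 150 pairs, stands in free energy in 139, is turned round in none and is too close to call in 11; the count takes in this pair too. As for a further pair of this class, take the gap in electronic energy as the estimate of the gap in free energy, usually to within 0.7 kcal/mol; a barrier by itself moves by 0.7 kcal/mol in the median, more than a gap (0.4 kcal/mol) but less than twice as far; what is counted is what the change of the kind of energy does to a pair's gap, not the error of the harmonic treatment. With 0.2 kcal/mol, the move of this pair's gap lies within the allowance of 0.7 kcal/mol; the pair's order holds: the hydroxy member has the lower barrier in electronic energy and in free energy.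

How often such an estimate holds was counted on some computed cases of the class; for further cases it may hold less often.

Outside that comparison, on the same geometries, the more reliable ωB97M-V/def2-TZVP gives electronic barriers of 40.1 kcal/mol for the fluoro member and 38.1 kcal/mol for the hydroxy member.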